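Notes to self on the fragmentation `C/[C:4]([CH:7]=O)=[C:2](\C)[NH2:9]>>C[C:4]#[C:2]C.O=[CH:7][NH2:9]`. Start with what is drawn in `C/[C:4]([CH:7]=O)=[C:2](\C)[NH2:9]`. C2 and C4 are the two ends of a double bond. C2 carries a methyl group and the amino nitrogen N9. C4 carries the other methyl group and the formyl carbon C7, which has its own oxygen and one hydrogen. The products are the alkyne `CC#CC` and `NC=O`.

Bookkeeping from the drawings: N9-C7 forms, C4-C7 breaks and C2-N9 breaks. The amino group and the formyl group leave the two alkene carbons joined to each other. At the saddle point the reacting atoms C2, C4, C7 and N9 form a ring of four atoms.

The saddle point and the minima on both sides of it were optimised at B3LYP-D3(BJ)/def2-SVP in the gas phase; the two other levels are single points on those geometries.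

What is open: how high is the climb to this saddle point? And by how much does the number differ when the energy is taken at another level on the same set of geometries?

Convention for these notes: barriers are counted from the minimum at the reactant end of the path; unless something else is named they are given in electronic energy, in the gas phase, at B3LYP-D3(BJ)/def2-SVP.

Shifts come ahead of the barriers, taking the two single-point levels in turn. For the Minnesota-type level, in electronic energy in the gas phase, the change from B3LYP-D3(BJ)/def2-SVP to M06-2X/def2-TZVP//B3LYP-D3(BJ)/def2-SVP moves the barrier, counted from the minimum at the reactant end of the path, by 0.4 kcal/mol, which counts as about the same. For the range-separated level, in electronic energy in the gas phase, the change from B3LYP-D3(BJ)/def2-SVP to ωB97M-V/def2-TZVP//B3LYP-D3(BJ)/def2-SVP lowers the barrier, counted from the minimum at the reactant end of the path, by 1.4 kcal/mol.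

Now the barriers themselves, in the same order of levels. The calculation finds that on the geometries optimised at B3LYP-D3(BJ)/def2-SVP, the saddle point's and those of the minima on both sides, the barrier in electronic energy above the minimum at the reactant end of the path in the gas phase comes to 79.7 kcal/mol at B3LYP-D3(BJ)/def2-SVP, 79.3 kcal/mol at M06-2X/def2-TZVP and 78.3 kcal/mol at ωB97M-V/def2-TZVP.

What does the step cost from minimum to minimum? The geometry's own level yields a 25.2 kcal/mol reaction energy in electronic energy between the minima at the two ends of the path at B3LYP-D3(BJ)/def2-SVP in the gas phase. Next comes a 20.7 kcal/mol reaction energy in electronic energy between the minima at the two ends of the path at M06-2X/def2-TZVP//B3LYP-D3(BJ)/def2-SVP in the gas phase. The remaining entry is a 21.9 kcal/mol reaction energy in electronic energy between the minima at the two ends of the path at ωB97M-V/def2-TZVP//B3LYP-D3(BJ)/def2-SVP in the gas phase.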